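`CN1[CH2:3][CH:5]=[C:6](c2cccc([N+](=O)[O-])c2)[CH2:7]1`

Two bonds have to break, H3-C3 and C7-H7, and one has to form, H3-H7. Within the ring, C3-C5 rises to a double bond, C6-C7 rises to a double bond, and C5-C6 drops to a single bond. The ring nitrogen keeps its methyl group, and C6 keeps its nitrophenyl group. The reactant `CN1CC=C(c2cccc([N+](=O)[O-])c2)C1` ends as `Cn1ccc(-c2cccc([N+](=O)[O-])c2)c1` plus dihydrogen.

As drawn, from left to right, this step is a loss of dihydrogen from a five-membered ring (a 1,4-elimination across the ring).

The saddle point of this step and the minima on both sides were optimised at B3LYP-D3(BJ)/def2-SVP, and every other level named below is a single point on those same geometries. What does each change of level do to the barrier of this one saddle point? How high is the climb at each level, and what is the reaction energy at each?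

Unless something else is named, an energy here is an electronic energy at B3LYP-D3(BJ)/def2-SVP in the gas phase, and a barrier is counted from the reactant at its lowest located minimum.

Start with the dispersion term. At B3LYP-D3(BJ)/def2-SVP, in electronic energy, the D3(BJ) dispersion term lowers the barrier, counted from the reactant at its lowest located minimum, by 1.5 kcal/mol.

Now the other functionals, starting with the pair that differ only in basis set. In electronic energy in the gas phase, the change from B3LYP-D3(BJ)/def2-SVP to M06-2X/6-31G(d)//B3LYP-D3(BJ)/def2-SVP raises the barrier, counted from the reactant at its lowest located minimum, by 4.4 kcal/mol. The second of the pair comes next. In electronic energy in the gas phase, the change from B3LYP-D3(BJ)/def2-SVP to M06-2X/6-311+G(d,p)//B3LYP-D3(BJ)/def2-SVP raises the barrier, counted from the reactant at its lowest located minimum, by 3.4 kcal/mol.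

Then comes a third functional, on the same basis set as the geometry's own level. In electronic energy in the gas phase, the change from B3LYP-D3(BJ)/def2-SVP to PBE0-D3(BJ)/def2-SVP//B3LYP-D3(BJ)/def2-SVP moves the barrier, counted from the reactant at its lowest located minimum, by 0.9 kcal/mol, which counts as about the same.

The last of the series also brings a new basis set. In electronic energy in the gas phase, the change from B3LYP-D3(BJ)/def2-SVP to ωB97M-V/def2-TZVP//B3LYP-D3(BJ)/def2-SVP raises the barrier, counted from the reactant at its lowest located minimum, by 2.2 kcal/mol.

With those changes in hand, what are the barriers themselves? Taken in the same order, the series starts from a 45.6 kcal/mol barrier in electronic energy above the reactant at its lowest located minimum at B3LYP-D3(BJ)/def2-SVP in the gas phase. Next stands a 47.1 kcal/mol barrier in electronic energy above the reactant at its lowest located minimum at B3LYP/def2-SVP//B3LYP-D3(BJ)/def2-SVP in the gas phase. The first of the pair has a 50.0 kcal/mol barrier in electronic energy above the reactant at its lowest located minimum at M06-2X/6-31G(d)//B3LYP-D3(BJ)/def2-SVP in the gas phase. The second of the pair has a 49.0 kcal/mol barrier in electronic energy above the reactant at its lowest located minimum at M06-2X/6-311+G(d,p)//B3LYP-D3(BJ)/def2-SVP in the gas phase. Then there is a 44.7 kcal/mol barrier in electronic energy above the reactant at its lowest located minimum at PBE0-D3(BJ)/def2-SVP//B3LYP-D3(BJ)/def2-SVP in the gas phase. The series ends with a 47.8 kcal/mol barrier in electronic energy above the reactant at its lowest located minimum at ωB97M-V/def2-TZVP//B3LYP-D3(BJ)/def2-SVP in the gas phase.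

Now the energy of the whole step, in the same order. The geometry's own level gives a reaction energy of 3.8 kcal/mol in electronic energy between the separate, relaxed molecules of the two sides at B3LYP-D3(BJ)/def2-SVP in the gas phase. Next stands a reaction energy of 1.8 kcal/mol in electronic energy between the separate, relaxed molecules of the two sides at B3LYP/def2-SVP//B3LYP-D3(BJ)/def2-SVP in the gas phase. The first of the pair has a reaction energy of 6.8 kcal/mol in electronic energy between the separate, relaxed molecules of the two sides at M06-2X/6-31G(d)//B3LYP-D3(BJ)/def2-SVP in the gas phase. The second of the pair has a reaction energy of 4.7 kcal/mol in electronic energy between the separate, relaxed molecules of the two sides at M06-2X/6-311+G(d,p)//B3LYP-D3(BJ)/def2-SVP in the gas phase. Then there is a reaction energy of 6.7 kcal/mol in electronic energy between the separate, relaxed molecules of the two sides at PBE0-D3(BJ)/def2-SVP//B3LYP-D3(BJ)/def2-SVP in the gas phase. The series ends with a reaction energy of 5.6 kcal/mol in electronic energy between the separate, relaxed molecules of the two sides at ωB97M-V/def2-TZVP//B3LYP-D3(BJ)/def2-SVP in the gas phase.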